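Start with what you can read off the drawing: `CC[C:2]#[N+:7][CH2-:4].C[C:6]#[C:1]C>>CC[C:2]1=[N:7][CH2:4][C:1](C)=[C:6]1C`. On the left, C2 carries an ethyl group and is joined to N7, which bears the formal positive charge. N7 in turn holds C4, a methylene end with the formal negative charge. In the other partner, C6 and C1 each carry one methyl group. What has to happen? Two bonds form, C2-C6 and C4-C1. The product holds a five-membered ring of C2, N7, C4, C1 and C6, with the ethyl group on C2 and one methyl group on each of C1 and C6. C6-C1 and C2-N7 are each drawn triple on the left and double in that ring.

As drawn, from left to right, this step is a 1,3-dipolar cycloaddition of a nitrile ylide to an alkyne.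

Where do the structures come from? The saddle point and the minima on both sides were optimised at B3LYP-D3(BJ)/def2-SVP, and every other level you meet here is a single point on those geometries. That leaves you with two open questions. How high is the barrier, and how much energy separates the two sides? And how far do those numbers differ from level to level?

Energies are given in electronic energy at B3LYP-D3(BJ)/def2-SVP in the gas phase and a barrier is counted from the separated molecules, unless something else is named. For the step as drawn, the calculation arrives at a barrier that comes to 9.5 kcal/mol above the separated molecules, in electronic energy at B3LYP-D3(BJ)/def2-SVP in the gas phase. And from the two molecules to the ring? There you have a reaction energy that comes to -90.7 kcal/mol between the separate, relaxed molecules of the two sides, in electronic energy at B3LYP-D3(BJ)/def2-SVP in the gas phase.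

Now take the next name on those same structures. What do you get for the saddle point? This single point yields a barrier that comes to 14.0 kcal/mol above the separated molecules, in electronic energy at B3LYP/6-31G(d)//B3LYP-D3(BJ)/def2-SVP in the gas phase. For the whole step it gives a reaction energy that comes to -87.0 kcal/mol between the separate, relaxed molecules of the two sides, in electronic energy at B3LYP/6-31G(d)//B3LYP-D3(BJ)/def2-SVP in the gas phase. And the shift? Set against B3LYP-D3(BJ)/def2-SVP, B3LYP/6-31G(d)//B3LYP-D3(BJ)/def2-SVP raises the barrier, counted from the separated molecules, by 4.5 kcal/mol; both barriers are in electronic energy in the gas phase.

One more name remains for you, again on those structures. Its single point at the saddle point comes out as a barrier that comes to 9.9 kcal/mol above the separated molecules, in electronic energy at PBE0-D3(BJ)/def2-TZVP//B3LYP-D3(BJ)/def2-SVP in the gas phase. Across the whole step, you read a reaction energy that comes to -97.0 kcal/mol between the separate, relaxed molecules of the two sides, in electronic energy at PBE0-D3(BJ)/def2-TZVP//B3LYP-D3(BJ)/def2-SVP in the gas phase. What is the shift this time? Set against B3LYP-D3(BJ)/def2-SVP, PBE0-D3(BJ)/def2-TZVP//B3LYP-D3(BJ)/def2-SVP moves the barrier, counted from the separated molecules, by 0.4 kcal/mol: the two values count as about the same; both barriers are in electronic energy in the gas phase.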